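For `CO[C:1]1=[C:7](OC)[C@H:2](OC(F)(F)F)[C:8]1=O>>CO[C:1](/[C:7](OC)=[CH:2]/OC(F)(F)F)=[C:8]=O`, how far along its path does the saddle point lie, how does that go with the reaction energy, and where does this step stand among steps of its class?

One bond has to be broken: C8-C2, which joins the carbonyl carbon to the carbon bearing the hydrogen and the trifluoromethoxy group. No bond has to be made between atoms that start apart. Three bonds between atoms that stay joined change their order: C8-C1 rises to a double bond, C7-C2 rises to a double bond, and C1-C7 drops to a single bond. One molecule goes in and one comes out, and the two are isomers.

As drawn, from left to right, this step is an electrocyclic ring opening of a cyclobutenone to a vinylketene.

The reactant holds a ring of four carbons, C1, C7, C2 and C8, with a double bond between C1 and C7 and a carbonyl oxygen on C8. Going round the ring, C1 bears a methoxy group and is bonded to C8 and C7. C7 bears a second methoxy group and is bonded to C1 and C2. C2 bears one hydrogen and the trifluoromethoxy group, attached through its oxygen, and it is a stereocentre as drawn. C8 carries nothing beyond its oxygen and its two ring neighbours. Each of the four carbons therefore has an oxygen on it: two methoxy groups, one trifluoromethoxy group and the carbonyl oxygen.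

The product is an open chain. At one end stands C8, doubly bonded to its oxygen and to C1, which makes up the ketene part. C1 keeps its methoxy group and is joined by a single bond to C7. C7 keeps its methoxy group and is doubly bonded to C2, the far end of the chain, which keeps its hydrogen and its trifluoromethoxy group. Every group stays on the carbon that bears it in the reactant, and C2 is a stereocentre no longer. The path of this step runs from the ring at one end to the open chain at the other.

A bond's progress is the share made of its change in Wiberg bond order from end to end of the path; the energies, electronic, in the gas phase, at B3LYP-D3(BJ)/def2-SVP, count from the minimum at the reactant end of the path. The step has a barrier of 27.1 kcal/mol and a reaction energy of +20.5 kcal/mol. The saddle point has C8-C2 at 2.26 Å (bond order 0.31). The 632 steps of its class, computed alike, have a median of 59% for how far the breaking bond has come at the saddle point, and eight of ten lie between 56% and 63%; here it is 70%: this step lies over the upper end of that span. These steps split at their median reaction energy, -1.5 kcal/mol: the half with the lower reaction energies has its saddle points at a median of 58%, the other half at 60%: in this class the bonds have come less far at the saddle points of the steps with the lower reaction energies; this step is of the half with the higher reaction energies. Its class beside two others computed alike, in the order of their median reaction energies; each gives that median and the median of how far the bonds have come at the saddle points: an intramolecular Diels-Alder reaction, 166 steps: -36.3 kcal/mol, 35%; a hetero-Diels-Alder reaction of a heterodiene with an alkene, 165 steps: -29.0 kcal/mol, 35%; this step's class, 632 steps: -1.5 kcal/mol, 59%. Within 4 points of the median of this step's class: there lie eight of ten or more of its steps, and so much a next step of the class has to allow for; less far the lower that next step's reaction energy.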